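`CC[C:8]([CH+]/[CH:6]=[CH:2]/C(C)(C)C)=[CH2:3]`

Of the bonds C3-C2, C3-C8 and C6-C2, which has to be made and which have to give up a bond order in `CC[C:8]([CH+]/[CH:6]=[CH:2]/C(C)(C)C)=[CH2:3]>>CC[C+:8]1C=[CH:6][C@@H:2](C(C)(C)C)[CH2:3]1`?

As drawn, from left to right, this step is a 4 pi electrocyclic ring closure of a pentadienyl cation.

What does the open cation hold? Its backbone is a chain of five carbons: C3, C8, a carbon without a label, C6 and C2, in that order. C3 is a terminal methylene, doubly bonded to C8. The unlabelled carbon carries one hydrogen and the formal positive charge, and it joins C8 to C6. C6 carries one hydrogen and is doubly bonded to C2, and that double bond is drawn E.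

What sits at the reacting atoms? C8 bears an ethyl group, in the interior of the chain. C2, at one end of the chain, bears one hydrogen and a tert-butyl group. C3, at the other end, bears two hydrogens and nothing else.

Which bonds change? The two chain ends meet, so C3-C2 forms and a ring closes. C3-C8 drops to a single bond. C6-C2 drops to a single bond. Nothing is broken outright, and every bond of the five-carbon chain stays in place.

What is new in the product, `CC[C+:8]1C=[CH:6][C@@H:2](C(C)(C)C)[CH2:3]1`? It holds a five-membered carbon ring, closed by C3-C2. C2 is now a stereocentre, drawn as one configuration, and C3 is a ring methylene. The formal positive charge stands on C8, beside its ethyl group, and the one double bond of the ring joins C6 to the unlabelled carbon.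

Both barriers are electronic energies in the gas phase, counted from the reactant at its lowest located minimum, on geometries from B3LYP-D3(BJ)/def2-SVP.

-2.8 kcal/mol: by so much this step's barrier moves from B3LYP/def2-SVP, 13.8 kcal/mol, to B3LYP-D3(BJ)/def2-SVP, 11.0 kcal/mol.

The 188 steps of its class computed alike show -1.3 kcal/mol in the median for that change, eight of ten between -2.4 kcal/mol and -0.2 kcal/mol: this step lies under the lower end of that span.

The barrier at B3LYP/def2-SVP with the class's median added came within 1.1 kcal/mol of the barrier at B3LYP-D3(BJ)/def2-SVP in eight of ten or more of these steps: allow for as much on a next step of the class.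

On this step itself 13.8 kcal/mol with the median added gives 12.5 kcal/mol, 1.5 kcal/mol from the 11.0 kcal/mol at B3LYP-D3(BJ)/def2-SVP: outside that allowance; without the median added the miss is 2.8 kcal/mol; this step is itself among the 188 steps counted.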